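Begin at the two bridgeheads of the bicycle in `O=C[C@@H]1[C@@H](C(F)(F)F)[C@H:8]2[CH:1]=[N:4][C@@H:6]1[N:7]=[N:2]2>>O=C[C@@H]1[C@@H](C(F)(F)F)[CH:8]=[CH:1][N:4]=[CH:6]1.[N:2]#[N:7]`: C8 has as its neighbour the ring carbon that carries the trifluoromethyl group, and C6 has as its neighbour the ring carbon that carries the formyl group. Three bridges of two atoms each link C8 and C6: the C1 and N4 pair, the N2 and N7 pair, and the two substituted carbons. Each bridgehead holds one bond to the nitrogen pair, and these are the bonds to watch: C8-N2 breaks and N7-C6 breaks. The nitrogen pair leaves as dinitrogen, `N#N`, and the remaining ring, `O=C[C@H]1[CH:6]=[N:4][CH:1]=[CH:8][C@@H]1C(F)(F)F`, is six-membered. In that ring C8-C1 rises to a double bond, C6-N4 rises to a double bond and N4-C1 drops to a single bond, while in the departing pair N2-N7 rises to a triple bond. As drawn, from left to right, this step is a retro-Diels-Alder loss of dinitrogen from the bicyclic adduct of an azine and an alkene.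

What has to be known before any energy can be trusted? The geometry, to begin with: the saddle point and the minima on both sides were optimised at B3LYP-D3(BJ)/def2-SVP, and each other level enters as a single point on those structures. Two things stay open. How high is the barrier at each level? And how far does each level stand from the level of the geometry? The level here is B3LYP-D3(BJ)/def2-SVP in the gas phase and the kind of energy electronic energy, save where another is named; a barrier is measured from the reactant at its lowest located minimum.

In the calculation the count opens with a barrier in electronic energy above the reactant at its lowest located minimum at B3LYP-D3(BJ)/def2-SVP in the gas phase that comes to 7.3 kcal/mol. Is that number peculiar to one level? Beside it stands a barrier in electronic energy above the reactant at its lowest located minimum at B3LYP/6-31G(d)//B3LYP-D3(BJ)/def2-SVP in the gas phase that comes to 7.0 kcal/mol. Next comes a barrier in electronic energy above the reactant at its lowest located minimum at B3LYP-D3(BJ)/6-31G(d)//B3LYP-D3(BJ)/def2-SVP in the gas phase that comes to 7.2 kcal/mol. Three levels are still unheard. One yields a barrier in electronic energy above the reactant at its lowest located minimum at M06-2X/6-311+G(d,p)//B3LYP-D3(BJ)/def2-SVP in the gas phase that comes to 9.3 kcal/mol. The next brings a barrier in electronic energy above the reactant at its lowest located minimum at ωB97X-D/6-311+G(d,p)//B3LYP-D3(BJ)/def2-SVP in the gas phase that comes to 11.0 kcal/mol. The third has a barrier in electronic energy above the reactant at its lowest located minimum at ωB97X-D/def2-SVP//B3LYP-D3(BJ)/def2-SVP in the gas phase that comes to 12.1 kcal/mol.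

Now the reaction energies, where the same caution applies. The starting figure is a reaction energy of -30.7 kcal/mol in electronic energy between the separate, relaxed molecules of the two sides at B3LYP-D3(BJ)/def2-SVP in the gas phase. Beside it stand a reaction energy of -33.8 kcal/mol in electronic energy between the separate, relaxed molecules of the two sides at B3LYP/6-31G(d)//B3LYP-D3(BJ)/def2-SVP in the gas phase and a reaction energy of -28.5 kcal/mol in electronic energy between the separate, relaxed molecules of the two sides at B3LYP-D3(BJ)/6-31G(d)//B3LYP-D3(BJ)/def2-SVP in the gas phase. The remaining levels give a reaction energy of -34.5 kcal/mol in electronic energy between the separate, relaxed molecules of the two sides at M06-2X/6-311+G(d,p)//B3LYP-D3(BJ)/def2-SVP in the gas phase, then a reaction energy of -33.0 kcal/mol in electronic energy between the separate, relaxed molecules of the two sides at ωB97X-D/6-311+G(d,p)//B3LYP-D3(BJ)/def2-SVP in the gas phase and a reaction energy of -29.1 kcal/mol in electronic energy between the separate, relaxed molecules of the two sides at ωB97X-D/def2-SVP//B3LYP-D3(BJ)/def2-SVP in the gas phase.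

How far, then, does each barrier stand from the one at the level of the geometry? Take the levels in the same order. Set against B3LYP-D3(BJ)/def2-SVP, B3LYP/6-31G(d)//B3LYP-D3(BJ)/def2-SVP moves the barrier, counted from the reactant at its lowest located minimum, by 0.3 kcal/mol, which counts as about the same, both in electronic energy in the gas phase. Then, set against B3LYP-D3(BJ)/def2-SVP, B3LYP-D3(BJ)/6-31G(d)//B3LYP-D3(BJ)/def2-SVP moves the barrier, counted from the reactant at its lowest located minimum, by 0.1 kcal/mol, which counts as about the same, both in electronic energy in the gas phase. Next in the order, set against B3LYP-D3(BJ)/def2-SVP, M06-2X/6-311+G(d,p)//B3LYP-D3(BJ)/def2-SVP raises the barrier, counted from the reactant at its lowest located minimum, by 2.0 kcal/mol, both in electronic energy in the gas phase. After that, set against B3LYP-D3(BJ)/def2-SVP, ωB97X-D/6-311+G(d,p)//B3LYP-D3(BJ)/def2-SVP raises the barrier, counted from the reactant at its lowest located minimum, by 3.7 kcal/mol, both in electronic energy in the gas phase. Finally, set against B3LYP-D3(BJ)/def2-SVP, ωB97X-D/def2-SVP//B3LYP-D3(BJ)/def2-SVP raises the barrier, counted from the reactant at its lowest located minimum, by 4.8 kcal/mol, both in electronic energy in the gas phase.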